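`C[C:10]#[N+:2][C-:4](c1ccoc1)[CH:7]=[C:8](C)[CH3:9]`

Student: What has to happen to the atoms of this nitrile ylide, and what barrier does the step have?

Tutor: The bond that has to be made is H9-C10 and the bond that has to be broken is H9-C9, in `C[C:10]#[N+:2][C-:4](c1ccoc1)[CH:7]=[C:8](C)[CH3:9]>>C/[CH:10]=[N:2]/[C:4](c1ccoc1)=[CH:7]\[C:8](C)=[CH2:9]`. As drawn, from left to right, this step is a [1,6] shift of hydrogen from a methyl group, cis to the dipole on the far carbon of the vinyl group, to the nitrile carbon of a C-vinyl nitrile ylide, giving a 2-azatriene. Take the reactant atom by atom. C10 carries a methyl group and stands in a triple bond to N2, which bears the formal positive charge. N2 is singly bonded to C4, which bears the formal negative charge. C4 carries a furan ring, joined through a ring carbon that has no bond to the ring oxygen, and it is singly bonded to C7. C7 has one hydrogen and is doubly bonded to C8. C8 carries a methyl group beside C9, the methyl group that holds H9. In the product, C10 holds the former H9 and its methyl group and has a double bond to N2, and no atom bears a formal charge. C7-C4 rises to a double bond, C8-C7 drops to a single bond, and C9-C8 rises to a double bond, which leaves C9 as a methylene end.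

Every barrier here is an electronic energy at B3LYP-D3(BJ)/def2-SVP; each barrier stands above the reactant at its lowest located minimum; nothing was optimised in a solvent model: the gas-phase geometries are kept, and the energy in such a model is computed on them as they are. The barrier of this step is 11.3 kcal/mol in the gas phase, 12.1 kcal/mol in a conductor-like polarizable continuum model of acetonitrile; that makes a shift of +0.8 kcal/mol. Among the steps counted for the class, 166 in all, the barrier shifts by a median of +1.2 kcal/mol, in eight of ten steps by +0.8 kcal/mol to +1.5 kcal/mol; this step belongs to those counted and lies at the lower edge of that span. As for a further step of this class, to get the barrier in the conductor-like model of acetonitrile, add 1.2 kcal/mol to the one in the gas phase, the margin being 0.4 kcal/mol (so far does the span reach from its median); what the margin covers is the shift's spread among the counted steps, not a model's error. Worked through for this step, 11.3 kcal/mol plus 1.2 kcal/mol equals 12.5 kcal/mol, beside 12.1 kcal/mol computed in the conductor-like model of acetonitrile, so that 0.4 kcal/mol lies between the two, inside the margin; had nothing been added, 0.8 kcal/mol would lie between the two.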